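Take `[CH3:4][OH:9].COC[C:1](C(C)C)=[O:8]>>[CH2:4]=[O:9].COC[C@@H:1](C(C)C)[OH:8]`: what has to be made and broken, atom by atom? H4-C1 and H9-O8 have to be made; H4-C4 and O9-H9 have to be broken. As drawn, from left to right, this step is an uncatalysed transfer of two hydrogens from an alcohol to a carbonyl group. What are the two molecules? The alcohol is methanol, `[CH3:4][OH:9]`: C4 carries three hydrogens, H4 among them, and O9 carries H9. The carbonyl partner is a ketone, `COC[C:1](=[O:8])C(C)C`. What sits at its carbonyl carbon C1? Beside O8, C1 bears an isopropyl group and a methoxymethyl group, whose ether oxygen stands one carbon away from C1. And what is new in the products? C4-O9 rises to a double bond, and C4 and O9 now form formaldehyde, `[CH2:4]=[O:9]`. C1-O8 drops to a single bond. C1 now bears the former H4, O8 bears the former H9, and the ketone has become the secondary alcohol `COC[C@H:1]([OH:8])C(C)C`, with four different groups on C1 and one configuration drawn there. The two barriers told here count from the separated molecules; in this class two molecules meet at the saddle point; all at B3LYP-D3(BJ)/def2-SVP in the gas phase, the geometries and harmonic frequencies too. The energy that vibrations keep at absolute zero, the zero-point energy, differs between starting point and saddle point: that difference is added to the electronic barrier. With zero-point energy the barrier of this step reads 19.2 kcal/mol, in electronic energy 21.5 kcal/mol: they differ by the correction, -2.3 kcal/mol. 131 of this class's steps give a median correction of -2.4 kcal/mol; their middle four fifths span -2.9 kcal/mol to -2.0 kcal/mol; the step told here lies inside that range. A margin of 0.5 kcal/mol around the electronic barrier less 2.4 kcal/mol took in at least four in five of these steps: keep it for a further step. Applied here the rule yields 19.1 kcal/mol, the calculation 19.2 kcal/mol; that leaves 0.1 kcal/mol, which is inside the margin. On the same geometries the more reliable ωB97M-V/def2-TZVP gives this step an electronic barrier of 30.2 kcal/mol.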